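A: The forecaster could see the drawn structures and the bonds that change; it could see no computed number.

B: Draw the step, then.

A: Here it is: `CC[S@@:2]([CH2:9][CH3:6])=[N:5]C(=O)C(F)F>>[CH2:6]=[CH2:9].CC[S:2][NH:5]C(=O)C(F)F`

B: What does the drawing hold?

A: S2 carries two ethyl groups and a double bond to N5, and N5 carries a difluoroacetyl group. H6-C6 breaks, H6-N5 forms, C9-S2 breaks, S2-N5 drops to a single bond, and C6-C9 rises to a double bond. As drawn, from left to right, this step is a syn elimination of a sulfilimine over five centres, the nitrogen taking the beta hydrogen, giving an alkene and a sulfenamide.

B: How would someone with only that drawing read the barrier?

A: The forecaster pictured N5 as an internal base reaching over to H6. It expected the difluoroacetyl group to weaken that base and raise the barrier.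

B: Would that group act in one direction alone?

A: It reasoned that the same group should also make sulfur a better leaving group, partly compensating. The forecaster judged that nitrogen should remain a good proton acceptor despite the acyl group. The forecaster assumed that H6 would be an ordinary alkyl hydrogen, and that ethylene would bring no stabilising conjugation.

B: And what geometry would it draw?

A: H6 should sit roughly midway between C6 and N5, with H6-C6 stretched and H6-N5 still long. The forecaster concluded that balanced bond changes and modestly downhill products should place the transition state centrally.

B: Now the calculation. What kind of saddle point is there?

A: The calculation finds a single imaginary frequency of 870i cm-1.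

B: What moves in that mode?

A: Of the stretching of the three forming and breaking bonds in the imaginary mode, H6-N5 makes up 55%, and of the stretching of the three forming and breaking bonds in the imaginary mode, H6-C6 makes up 43%. Of the stretching of the three forming and breaking bonds in the imaginary mode, C9-S2 makes up 1%.

B: Take the carbon side of H6.

A: There the path starts from H6-C6 at 1.10 Å at the reactant end of the path and arrives at H6-C6 at 1.29 Å at the transition state. The forecast of 1.35 Å for H6-C6 proved 0.06 Å too long, which counts as a hit.

B: And the nitrogen side?

A: The path reaches H6-N5 at 1.02 Å at the product end of the path, and the saddle point has H6-N5 at 1.42 Å at the transition state. The forecast of 1.35 Å for H6-N5 proved 0.07 Å too short, which counts as a hit.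

B: What of the bond to sulfur?

A: It runs from C9-S2 at 1.83 Å at the reactant end of the path to C9-S2 at 2.39 Å at the transition state. The optimised structure has an angle H6-C6-C9-S2 of 2° at the transition state.

B: How far have the bonds come at that point?

A: Here charges are IAO charges and bond orders are Wiberg bond orders in the IAO basis, at B3LYP-D3(BJ)/def2-SVP. Between the two carbons the saddle point has C6-C9 with a bond order of 1.37 at the transition state. H6-N5 has made 41% of its change in bond order, and H6-C6 has made 44% of its change in bond order. C9-S2 has made 51% of its change in bond order. The three forming and breaking bonds have made 45% of their change in bond order on average. The blind forecast that the transition state would be central holds: the transition state is central.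

B: Does anything separate the two bonds to H6?

A: H6-C6 and H6-N5 are about equally far along at the transition state, and along the path H6-C6 and H6-N5 change together. Along the path the bonds change in one stage.

B: Where does the charge go?

A: Sulfur passes from S2 with a charge of 0.84 e at the reactant end of the path to S2 with a charge of 0.52 e at the transition state. Nitrogen passes from N5 with a charge of -0.66 e at the reactant end of the path to N5 with a charge of -0.53 e at the transition state.

B: Then the energies.

A: For these, unless the sentence names something else, read every energy as enthalpy at ωB97M-V/def2-TZVP on geometries from B3LYP-D3(BJ)/def2-SVP in the gas phase and every barrier as measured from the minimum at the reactant end of the path. The overall step comes with a reaction energy that comes to -1.3 kcal/mol between the minima at the two ends of the path, in enthalpy at ωB97M-V/def2-TZVP//B3LYP-D3(BJ)/def2-SVP in the gas phase.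

B: What does a continuum medium do?

A: Going from the gas phase to the SMD (solvation model based on density) continuum model of acetonitrile at B3LYP-D3(BJ)/def2-SVP, in electronic energy, raises the barrier, counted from the reactant at its lowest located minimum, by 4.1 kcal/mol. Going from the gas phase to the SMD (solvation model based on density) continuum model of toluene at B3LYP-D3(BJ)/def2-SVP, in electronic energy, raises the barrier, counted from the reactant at its lowest located minimum, by 1.8 kcal/mol.

B: And the gas-phase barrier across the functionals?

A: On the geometries optimised at B3LYP-D3(BJ)/def2-SVP, the saddle point's and those of the minima on both sides, the barrier in enthalpy above the minimum at the reactant end of the path in the gas phase comes to 18.7 kcal/mol at B3LYP-D3(BJ)/def2-SVP, 22.5 kcal/mol at B3LYP/6-31G(d), 29.0 kcal/mol at M06-2X/def2-TZVP, 23.1 kcal/mol at ωB97X-D/def2-SVP and 30.1 kcal/mol at ωB97M-V/def2-TZVP. The blind forecast of 28.0 kcal/mol for the barrier in enthalpy above the minimum at the reactant end of the path at ωB97M-V/def2-TZVP//B3LYP-D3(BJ)/def2-SVP in the gas phase proved 2.1 kcal/mol too low.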